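`[C-:6]#[O+:2].C[NH:1][C:3]#N`

Notes to self on the insertion of carbon monoxide into a cyanamide. The bonds that change as drawn: C6-C3 forms, N1-C6 forms, N1-C3 breaks. The whole thing as drawn is `[C-:6]#[O+:2].C[NH:1][C:3]#N>>C[NH:1][C:6](=[O:2])[C:3]#N`.

Reading the structures. In `[C-:6]#[O+:2]` the carbon C6 carries a formal negative charge and O2 a formal positive one. In `C[NH:1][C:3]#N` the nitrogen N1 holds a methyl group, a hydrogen and the cyano carbon C3. In the product `C[NH:1][C:6](=[O:2])[C:3]#N` the carbon C6 stands between N1 and C3, and O2 is the carbonyl oxygen on C6. The three atoms N1, C3 and C6 make up a three-membered ring at the transition state. O2 hangs outside that ring, attached to C6.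

Questions I want answered as I walk along the path. Which of the changing bonds moves ahead of the others, or do they go in step? Where along the stretch of bond change does the top of the hill lie? How high is that top?

Conventions, so I do not trip over them when rereading: bond orders are Wiberg bond orders in the IAO basis and charges are IAO charges. And for the energies: unless something else is named, an energy here is an electronic energy at B3LYP-D3(BJ)/def2-SVP in the gas phase, and a barrier is counted from the complex of the two partners.

Start on the reactant side of the hill and look at the triangle. The thing to check here is how close C6 has come to each of its two future neighbours, and what the old link from N1 to the cyano carbon looks like. In the calculation, at 24% of the stretch of the path in which the bonds change the electronic energy at B3LYP-D3(BJ)/def2-SVP in the gas phase is 45.8 kcal/mol above the complex of the two partners, with C6-C3 at 1.77 Å (bond order 0.45), N1-C6 at 2.20 Å (0.21), N1-C3 at 1.41 Å (0.99).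

That point raises the sequence question directly, and it has a computed answer for each pair that involves the new carbon-carbon bond. Along the path N1-C6 lags behind C6-C3. Likewise, along the path N1-C3 lags behind C6-C3.

Next, the location of the saddle point: the transition state comes at 50% of the stretch of the path in which the bonds change.

Now move on to the product side. What to look at: the two bonds at N1, the one to C6 and the one to C3, and the carbon-carbon distance beside them. The optimised path has it that at 76% of the stretch of the path in which the bonds change the electronic energy at B3LYP-D3(BJ)/def2-SVP in the gas phase is 30.8 kcal/mol above the complex of the two partners, with C6-C3 at 1.43 Å (bond order 1.04), N1-C6 at 1.52 Å (0.89), N1-C3 at 1.96 Å (0.17).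

Is there any resting place in between? On this, the path has a single stage.

Last item, the height of the hill. The path's own level gives a barrier in electronic energy above the complex of the two partners at B3LYP-D3(BJ)/def2-SVP in the gas phase that comes to 60.6 kcal/mol. Single points on the same geometries give a barrier in electronic energy above the complex of the two partners at ωB97M-V/def2-TZVP//B3LYP-D3(BJ)/def2-SVP in the gas phase that comes to 68.8 kcal/mol.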